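What the forecaster could see was the drawn structures, the bonds that change, the level and the medium; what it could not see was any number of the calculation. The step as drawn is `Fc1c(F)c(F)c([C:4]([CH:6]=[C:8]=[O:10])=[O:9])c(F)c1F.C[C:2]#[CH:1]>>C[c:2]1[c:8](=[O:10])[cH:6][c:4](-c2c(F)c(F)c(F)c(F)c2F)[o:9][cH:1]1`. The step drawn here, read from left to right, is a [4+2] cycloaddition of an alpha-oxoketene with an alkyne to a 4H-pyran-4-one. Partner A is `[O:10]=[C:8]=[CH:6][C:4](=[O:9])c1c(F)c(F)c(F)c(F)c1F`, which bears C4, C6, C8, O9 and O10, and partner B is `[CH:1]#[C:2]C`, which bears C1 and C2.

Reading the drawing, C4 carries the pentafluorophenyl ring and the carbonyl oxygen O9, C6 links C4 to the ketene carbon C8, and C8 carries O10. In the alkyne, C1 is the terminal carbon and C2 carries the methyl group. Two bonds form, O9-C1 and C8-C2. The product is a six-membered ring with one oxygen in the ring and a ring carbonyl.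

The forecaster reasoned that C8 was strongly electrophilic. It reasoned that the pentafluorophenyl group on C4 would pull electron density out of the whole four-atom stretch from O9 to C8. The forecaster thought the methyl group made C1 the more nucleophilic end of the alkyne. It reasoned that the C8-C2 bond would then put the developing positive character on the terminal carbon. That placement should cost some stabilization, and the barrier above the complex should carry that cost. The forecaster reasoned that the oxygen end would be a poor nucleophile toward a carbon of an unpolarized alkyne. It expected a short C8-C2 distance at the transition state and a longer O9-C1 distance. The forecaster expected a strongly exothermic step because a stable ring with two new sigma bonds would replace a ketene and an alkyne pi bond. It concluded that the transition state should be early.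

Now to the calculation. The path has a single stage, and the saddle point carries a single imaginary frequency of 423i cm-1.

Next comes the cost of reaching that saddle point. Barriers are counted from the complex of the two partners; unless something else is named they are given in electronic energy, in the gas phase, at ωB97M-V/def2-TZVP//B3LYP-D3(BJ)/def2-SVP. For the bending of the partners, the calculation has 18.6 kcal/mol of electronic energy to distort partner A into its transition-state shape at B3LYP-D3(BJ)/def2-SVP in the gas phase. Alongside it stands 11.7 kcal/mol of electronic energy to distort partner B into its transition-state shape at B3LYP-D3(BJ)/def2-SVP in the gas phase. The contact between them brings an electronic interaction energy of -14.7 kcal/mol between the two distorted partners at the transition state at B3LYP-D3(BJ)/def2-SVP in the gas phase. The climb from the complex comes next. The barrier in electronic energy above the complex of the two partners in the gas phase, always with the saddle point and the minima on both sides as optimised at B3LYP-D3(BJ)/def2-SVP, comes to 20.4 kcal/mol at B3LYP-D3(BJ)/def2-SVP, 21.9 kcal/mol at B3LYP/6-31G(d), 25.0 kcal/mol at ωB97X-D/def2-SVP, 27.2 kcal/mol at ωB97X-D/def2-TZVP and 26.7 kcal/mol at ωB97M-V/def2-TZVP. The blind forecast of 20.0 kcal/mol for the barrier in electronic energy above the complex of the two partners at ωB97M-V/def2-TZVP//B3LYP-D3(BJ)/def2-SVP in the gas phase came out 6.7 kcal/mol too low. The whole step comes to a -53.1 kcal/mol reaction energy in electronic energy between the minima at the two ends of the path at ωB97M-V/def2-TZVP//B3LYP-D3(BJ)/def2-SVP in the gas phase.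

Back to the two new bonds at the saddle point. The optimised structure has C8-C2 measuring 2.08 Å at the transition state. The forecast of 2.15 Å for C8-C2 came out 0.07 Å too long, which counts as a hit. The oxygen side has O9-C1 measuring 2.20 Å. On that contact, the forecast of 2.55 Å for O9-C1 came out 0.35 Å too long. The finished ring has O9-C1 measuring 1.35 Å at the product end of the path and C8-C2 measuring 1.48 Å.

The look of the saddle point is the remaining question. By bond order is meant the Wiberg bond order in the IAO basis, by charge the IAO charge, at B3LYP-D3(BJ)/def2-SVP. Along the chain of partner A, the computed structure has C4-C6 with a bond order of 1.25 at the transition state, O9-C4 with a bond order of 1.59 and C6-C8 with a bond order of 1.41. The ketene end shows O10-C8 with a bond order of 1.94, and the triple bond of partner B shows C1-C2 with a bond order of 2.45. The new contacts carry C8-C2 with a bond order of 0.35 and O9-C1 with a bond order of 0.19. In the motion across the saddle point, C8-C2 makes up 76% of the stretching of the two forming bonds in the imaginary mode, and O9-C1 makes up 24% of the stretching of the two forming bonds in the imaginary mode. Counted as progress, C8-C2 stands at 33% of its change in bond order at the transition state, and O9-C1 stands at 17% of its change in bond order. The two forming bonds have made 25% of their change in bond order on average. The blind forecast that the transition state would be early holds: this is an early transition state.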